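`CC[C:9](CC(=O)C(F)(F)F)([CH2:7]C)[Se@:1](C)=[O:8]`

Note to self: start with what hangs on the reacting atoms. C9 carries Se1, an ethyl group, another ethyl group whose methylene carbon is C7, and a methylene leading to a carbonyl carbon with a trifluoromethyl group on it. The reactant is a trifluoromethyl ketone with the selenium-bearing carbon one methylene away from the carbonyl. Se1 carries a methyl group and O8, drawn with a double bond, and its configuration is drawn as defined. C7 carries a methyl group and two hydrogens, one of them named H7. The labelled reaction: `CC[C:9](CC(=O)C(F)(F)F)([CH2:7]C)[Se@:1](C)=[O:8]>>CC/[C:9](CC(=O)C(F)(F)F)=[CH:7]/C.C[Se:1][OH:8]`. As drawn, from left to right, this step is a selenoxide syn elimination.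

O8 takes H7 from C7: the H7-C7 bond breaks and H7-O8 forms. In the same step C9-Se1 breaks. C7-C9 rises to a double bond, and Se1-O8 drops to a single bond. At the saddle point the reacting atoms H7, C7, C9, Se1 and O8 form a ring of five atoms. Two molecules come out. The carbon product, `C/[CH:7]=[C:9](/CC)CC(=O)C(F)(F)F`, has the new double bond C7-C9, with C7 now bearing the methyl group and one hydrogen, and C9 the ethyl group and the methylene of the ketone chain. The selenium product, `C[Se:1][OH:8]`, has Se1 bearing the methyl group and O8, and O8 bearing the former H7.

On geometries from B3LYP-D3(BJ)/def2-SVP throughout: electronic energies in the gas phase, with barriers from the reactant at its lowest located minimum. From B3LYP-D3(BJ)/def2-SVP to ωB97M-V/def2-TZVP this step's barrier goes from 15.9 kcal/mol to 23.3 kcal/mol: by +7.4 kcal/mol. In its class, 151 steps computed alike, the same change comes to +7.8 kcal/mol in the median and to between +6.2 kcal/mol and +9.4 kcal/mol in eight of ten: this step lies inside that span. Take the barrier at B3LYP-D3(BJ)/def2-SVP of a next step computed alike and add the median of its class; the barrier at ωB97M-V/def2-TZVP should lie within 1.6 kcal/mol of that: eight of ten or more of the counted steps lay inside. This step's own barriers, 15.9 kcal/mol at B3LYP-D3(BJ)/def2-SVP and 23.3 kcal/mol at ωB97M-V/def2-TZVP, differ by 7.4 kcal/mol; the class's median added gives a sum of 23.7 kcal/mol, 0.4 kcal/mol away: within the allowance. This step is one of the 151 steps counted.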